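Let us put `CN(C=O)/N=C/O` on the board next to `C/N=N/C(O)C=O` and start where the forecaster started. The forecaster pictured a formyl group walking from one end of a three-atom chain to the other. It reasoned that the formyl carbon would bridge its old nitrogen partner and its new carbon partner at once in a tight ring. The forecaster mistakenly thought the hydroxyl group should make the receiving carbon nucleophilic (a π donor on that carbon enriches the doubly bonded nitrogen instead), and it thought the formyl carbon would be electrophilic. It argued that the departing nitrogen should let go readily since it would gain a double bond to its neighbour in return. To the forecaster the step would therefore cost energy for the tight ring but would remain passable. The forecaster judged that what is given up and what is won should roughly cancel, so that the saddle point was expected midway along the path. It reasoned that both partial bonds should then be stretched well beyond ordinary values and should be of like strength.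

Now we read the drawing ourselves. In `C[N:6](/[N:5]=[CH:2]/O)[CH:8]=O>>C/[N:6]=[N:5]/[CH:2](O)[CH:8]=O` the bond C8-C2 forms and the bond N6-C8 breaks. Between them, N6-N5 rises to a double bond and C2-N5 drops to a single bond. The reacting atoms N6, N5, C2 and C8 close a ring of four atoms at the transition state.

We begin with geometry. The new bond ends as C8-C2 at 1.55 Å at the product end of the path, and at the saddle point the optimised structure has C8-C2 at 1.80 Å at the transition state. On that distance, the forecast of 2.05 Å for C8-C2 is 0.25 Å longer than the calculated value. The old bond starts as N6-C8 at 1.37 Å at the reactant end of the path, and the calculation stretches it to N6-C8 at 1.60 Å at the transition state. The forecast of 1.95 Å for N6-C8 is 0.35 Å longer than the calculated value. The mode that carries us over the top has a single imaginary frequency of 498i cm-1.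

How much does the passage cost? A convention before we write any energy on the board: what follows is electronic energy at B3LYP-D3(BJ)/def2-SVP in the gas phase wherever nothing else is named, with each barrier counted from the minimum at the reactant end of the path. With larger basis sets on the same structures we find a 62.5 kcal/mol barrier in electronic energy above the minimum at the reactant end of the path at M06-2X/def2-TZVP//B3LYP-D3(BJ)/def2-SVP in the gas phase. A third functional returns a 60.6 kcal/mol barrier in electronic energy above the minimum at the reactant end of the path at ωB97M-V/def2-TZVP//B3LYP-D3(BJ)/def2-SVP in the gas phase. The geometry level itself gives a 62.8 kcal/mol barrier in electronic energy above the minimum at the reactant end of the path at B3LYP-D3(BJ)/def2-SVP in the gas phase. Set against it, the blind forecast of 38.0 kcal/mol for the barrier in electronic energy above the minimum at the reactant end of the path at B3LYP-D3(BJ)/def2-SVP in the gas phase lies 24.8 kcal/mol under the calculated value.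

What remains is where on the path the saddle point lies. A word on terms: by bond order is meant the Wiberg bond order in the IAO basis, by charge the IAO charge. For the migrating carbon's two bonds we have a C8-C2 bond order of 0.59 at the transition state and an N6-C8 bond order of 0.72. The chain underneath shows an N6-N5 bond order of 1.59 and a C2-N5 bond order of 1.12. Counted as progress, the two forming and breaking bonds have made 53% of their change in bond order on average. As to the look of the saddle point, the blind forecast that the transition state would be central holds: this is a central transition state.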